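`C[N:8](O)[C:4](C)(C)[C:2](O)=[O:7]`

Two bonds have to be made in this rearrangement, N8-C2 and C4-O7, and one bond, C4-N8, has to be broken. The reactant `C[N:8](O)[C:4](C)(C)[C:2](O)=[O:7]` carries the N-methylhydroxylamino group on the quaternary carbon C4, which also bears two methyl groups and is joined to the carboxyl carbon C2. In the product `C[N:8](O)[C:2]1(O)[O:7][C:4]1(C)C` the nitrogen N8 stands on C2, and the former carbonyl oxygen O7 bridges C2 and C4, so a three-membered ring of C2, O7 and C4 is present as drawn. The C2-O7 bond, drawn double in the reactant, drops to a single bond. The link between C2 and C4 is kept throughout, and the hydroxyl group on C2 stays where it is. At the saddle point the reacting atoms N8, C2, O7 and C4 form a ring of four atoms.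

What this case can show is limited, and the limits deserve to be stated. The saddle point and the minima on either side of it were optimised once; every further level enters as a single point on those structures. Two questions are then open. How high is the barrier of this exchange of nitrogen and oxygen between neighbouring carbons? And how far does the number differ from one level to another? For what comes next, the level is B3LYP-D3(BJ)/def2-SVP in the gas phase and the energies are given in electronic energy, unless something else is named; a barrier is counted from the minimum at the reactant end of the path.

On the height of the step, with the saddle point and the minima on both sides kept as optimised at B3LYP-D3(BJ)/def2-SVP, the barrier in electronic energy above the minimum at the reactant end of the path in the gas phase comes to 70.4 kcal/mol at B3LYP-D3(BJ)/def2-SVP, 69.7 kcal/mol at B3LYP/def2-SVP and 74.9 kcal/mol at ωB97M-V/def2-TZVP. The pair of levels that differ in the dispersion term alone comes next: at B3LYP-D3(BJ)/def2-SVP, in electronic energy, the D3(BJ) dispersion term moves the barrier, counted from the minimum at the reactant end of the path, by 0.7 kcal/mol, which counts as about the same. For the remaining level, going from B3LYP-D3(BJ)/def2-SVP to ωB97M-V/def2-TZVP//B3LYP-D3(BJ)/def2-SVP, in electronic energy in the gas phase, raises the barrier, counted from the minimum at the reactant end of the path, by 4.5 kcal/mol.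

The second quantity is the energy of the ring-bearing product against the open acid. The geometry's own level yields a 34.5 kcal/mol reaction energy in electronic energy between the minima at the two ends of the path at B3LYP-D3(BJ)/def2-SVP in the gas phase. With the dispersion term left out, the calculation gives a 32.5 kcal/mol reaction energy in electronic energy between the minima at the two ends of the path at B3LYP/def2-SVP//B3LYP-D3(BJ)/def2-SVP in the gas phase. The single points at the remaining level return a 31.5 kcal/mol reaction energy in electronic energy between the minima at the two ends of the path at ωB97M-V/def2-TZVP//B3LYP-D3(BJ)/def2-SVP in the gas phase.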